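`CCC[C:7]([S:9][CH2:6][CH:3]=[CH2:2])=[CH2:4]`

Student: If I quote a barrier for this sulfur shift, how much does the number depend on the level I name with it?

Tutor: Begin with the bonds. C4-C2 forms and S9-C6 breaks, and those are the only two bonds that are made or lost. Look at the reactant, `CCC[C:7]([S:9][CH2:6][CH:3]=[CH2:2])=[CH2:4]`. S9 carries two groups. One is the allyl chain, C6, C3 and C2. The other is a vinyl unit, C7 and its methylene end C4, with a propyl chain also standing on C7. Now the product, `CCC[C:7](=[S:9])[CH2:4][CH2:2][CH:3]=[CH2:6]`. C7-S9 rises to a double bond, and C4-C7 drops to a single bond. In the allyl part C6-C3 rises to a double bond, while C3-C2 drops to a single bond. The allyl chain is turned end for end: it leaves sulfur at C6 and arrives on carbon at C2. At the saddle point the reacting atoms form a ring of six atoms, and its shape is a chair.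

With the step clear, two questions are open. How high is the saddle point above the reactant? What does each other level make of the same step? The saddle point and the minima on both sides were optimised at B3LYP-D3(BJ)/def2-SVP, and every other level is a single point on those structures. A convention comes before any energy: barriers are counted from the reactant at its lowest located minimum; unless something else is named they are given in electronic energy, in the gas phase, at B3LYP-D3(BJ)/def2-SVP.

For the climb the calculation gives a 19.5 kcal/mol barrier in electronic energy above the reactant at its lowest located minimum at B3LYP-D3(BJ)/def2-SVP in the gas phase. The product side comes out with a reaction energy of -5.5 kcal/mol in electronic energy between the separate, relaxed molecules of the two sides at B3LYP-D3(BJ)/def2-SVP in the gas phase.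

Take next the level that keeps this functional and changes the basis set. Here going from B3LYP-D3(BJ)/def2-SVP to B3LYP-D3(BJ)/6-31G(d)//B3LYP-D3(BJ)/def2-SVP, in electronic energy in the gas phase, lowers the barrier, counted from the reactant at its lowest located minimum, by 1.1 kcal/mol. The step then has a reaction energy of -6.0 kcal/mol in electronic energy between the separate, relaxed molecules of the two sides at B3LYP-D3(BJ)/6-31G(d)//B3LYP-D3(BJ)/def2-SVP in the gas phase.

Now the two levels built on the other functional, one basis set after the other. For the first of them, going from B3LYP-D3(BJ)/def2-SVP to ωB97X-D/6-311+G(d,p)//B3LYP-D3(BJ)/def2-SVP, in electronic energy in the gas phase, raises the barrier, counted from the reactant at its lowest located minimum, by 6.1 kcal/mol. Its single points yield a reaction energy of -5.7 kcal/mol in electronic energy between the separate, relaxed molecules of the two sides at ωB97X-D/6-311+G(d,p)//B3LYP-D3(BJ)/def2-SVP in the gas phase. For the second, going from B3LYP-D3(BJ)/def2-SVP to ωB97X-D/def2-TZVP//B3LYP-D3(BJ)/def2-SVP, in electronic energy in the gas phase, raises the barrier, counted from the reactant at its lowest located minimum, by 7.2 kcal/mol. Beside that stands a reaction energy of -4.1 kcal/mol in electronic energy between the separate, relaxed molecules of the two sides at ωB97X-D/def2-TZVP//B3LYP-D3(BJ)/def2-SVP in the gas phase.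

You asked what to quote. Whichever barrier you choose, give it with its name: with the saddle point and the minima on both sides kept as optimised at B3LYP-D3(BJ)/def2-SVP, the barrier in electronic energy above the reactant at its lowest located minimum in the gas phase comes to 19.5 kcal/mol at B3LYP-D3(BJ)/def2-SVP, 18.5 kcal/mol at B3LYP-D3(BJ)/6-31G(d), 25.6 kcal/mol at ωB97X-D/6-311+G(d,p) and 26.8 kcal/mol at ωB97X-D/def2-TZVP.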